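`C1CC1[N+:1](=[CH2:9])[O-:2].C[CH:5]=[O:8]`

Which bonds have to be made, and which broken, among C9, O8, O2, C5 and N1 in `C1CC1[N+:1](=[CH2:9])[O-:2].C[CH:5]=[O:8]>>C[C@H:5]1[O:2][N:1](C2CC2)[CH2:9][O:8]1`?

The step drawn here, read from left to right, is a 1,3-dipolar cycloaddition of a nitrone to a carbonyl group.

Two bonds form: C9-O8 and O2-C5. C9-N1 drops to a single bond, and O8-C5 drops to a single bond.

What are the molecules on the left? The nitrone `[CH2:9]=[N+:1]([O-:2])C1CC1` has its double bond between N1 and C9, with a formal plus charge on N1 and a formal minus charge on O2. A cyclopropyl group sits on N1, and C9 is a methylene end. The carbonyl compound `C[CH:5]=[O:8]` is acetaldehyde: its carbonyl group is C5 and O8, and a methyl group sits on C5.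

What stands on the right? The product `C[C@@H:5]1[O:8][CH2:9][N:1](C2CC2)[O:2]1` is one molecule with a five-membered ring. That ring runs from C5 through O2, N1 and C9 to O8, and O8 closes it on C5. The formal charges of N1 and O2 are gone, and C5 is drawn as a stereocentre of one defined configuration.

Geometries, harmonic frequencies and energies are all computed at B3LYP-D3(BJ)/def2-SVP in the gas phase; a reaction energy here is the product side's energy less the reactant side's, taken between the separate, relaxed molecules of the two sides; in this class two molecules become one.

This step's reaction energy: -19.3 kcal/mol in electronic energy, -14.6 kcal/mol with zero-point energy; the correction is +4.7 kcal/mol.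

Zero-point energy is what vibrations hold even at absolute zero; two molecules end as one, so free motion has turned into further vibrations, and the product side holds more zero-point energy.

Over all 22,029 computed steps in which two molecules become one, whatever their class, none larger than 28 non-hydrogen atoms, the median correction is +4.5 kcal/mol, four in five from +3.4 kcal/mol to +5.6 kcal/mol; a step of an unknown class can go by this: add 4.5 kcal/mol to its electronic reaction energy, give or take 1.1 kcal/mol. That count is mostly of cycloadditions, though, and a whole class of any kind can lie outside its margin.

The 36 steps counted for this class have their median correction at +3.9 kcal/mol, and four in five of the corrections lie between +3.4 kcal/mol and +4.5 kcal/mol; this step's own correction lies over that range.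

The reaction energy with zero-point energy of a further step of this class is estimated by its electronic reaction energy plus 3.9 kcal/mol, the margin being 0.6 kcal/mol (how far that range reaches from its median); a margin here is on the correction alone, not on the reaction energy's own accuracy.

For this step the coarser estimate is -14.8 kcal/mol, the computed value -14.6 kcal/mol: 0.2 kcal/mol away, inside the coarser rule's margin of 1.1 kcal/mol.

The class's rule, worked likewise: -19.3 kcal/mol plus 3.9 kcal/mol gives -15.4 kcal/mol, 0.8 kcal/mol from the computed -14.6 kcal/mol, outside the class's margin of 0.6 kcal/mol; the nearer estimate is the coarser one.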